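`CO[c:4]1[cH:5][cH:9]o[cH:7]1.CO/[CH:8]=[CH:6]/C#N`

Let us put the bonds on the board. C9-C8 forms and C7-C6 forms; these are the two new bonds between the furan `CO[c:4]1[cH:5][cH:9]o[cH:7]1` and the alkene `CO/[CH:8]=[CH:6]/C#N`. In the drawn product `CO[C:4]1=[CH:5][C@@H:9]2O[C@H:7]1[C@H:6](C#N)[C@H:8]2OC`, C9-C5 drops to a single bond, C4-C7 drops to a single bond and C8-C6 drops to a single bond, while C5-C4 rises to a double bond. With labels, the whole step is `CO[c:4]1[cH:5][cH:9]o[cH:7]1.CO/[CH:8]=[CH:6]/C#N>>CO[C:4]1=[CH:5][C@@H:9]2O[C@H:7]1[C@H:6](C#N)[C@H:8]2OC`. C4 carries a methoxy group, C8 carries the other methoxy group and C6 carries the cyano group. The reacting atoms close a ring of six atoms at the transition state, and the approach we are looking at is the endo one.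

Now we want a height for this saddle point, and here we have to be careful with our words. How high is it, and counted from where? Does the number stay put when we keep the geometries and change the level? What does a continuum around the molecules do to it?

We fix our convention before any number goes on the board: barriers are counted from the separated molecules; unless something else is named they are given in electronic energy, in the gas phase, at ωB97M-V/def2-TZVP//B3LYP-D3(BJ)/def2-SVP. Under that convention the calculation gives a barrier of 23.9 kcal/mol in electronic energy above the separated molecules at ωB97M-V/def2-TZVP//B3LYP-D3(BJ)/def2-SVP in the gas phase.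

Next, the starting point of the count. From where else can we count? For the same saddle point we also have a barrier of 29.1 kcal/mol in electronic energy above the complex of the two partners at ωB97M-V/def2-TZVP//B3LYP-D3(BJ)/def2-SVP in the gas phase. How far apart do the two zeros lie at the level of the geometry itself? There, counted from the complex of the two partners the barrier in electronic energy at B3LYP-D3(BJ)/def2-SVP in the gas phase is 7.6 kcal/mol higher than counted from the separated molecules. One caution: in a basis of this size each partner borrows the other's basis functions once the two are close, which lowers the complex and the transition state by a few kcal/mol against the separated molecules (basis-set superposition).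

Now the level of theory, with nothing else touched. In one line, keeping the structures of the saddle point and of the minima on both sides as B3LYP-D3(BJ)/def2-SVP gave them, the barrier in electronic energy above the separated molecules in the gas phase is 20.1 kcal/mol at B3LYP-D3(BJ)/def2-SVP, 28.9 kcal/mol at B3LYP/6-31G(d), 19.1 kcal/mol at B3LYP-D3(BJ)/6-31G(d), 22.3 kcal/mol at ωB97X-D/def2-SVP and 23.9 kcal/mol at ωB97M-V/def2-TZVP. We can also write these as shifts against the geometry's own level. To begin, set against B3LYP-D3(BJ)/def2-SVP, B3LYP/6-31G(d)//B3LYP-D3(BJ)/def2-SVP raises the barrier, counted from the separated molecules, by 8.9 kcal/mol, both in electronic energy in the gas phase. Then, set against B3LYP-D3(BJ)/def2-SVP, B3LYP-D3(BJ)/6-31G(d)//B3LYP-D3(BJ)/def2-SVP moves the barrier, counted from the separated molecules, by 0.9 kcal/mol, which counts as about the same, both in electronic energy in the gas phase. And set against B3LYP-D3(BJ)/def2-SVP, ωB97X-D/def2-SVP//B3LYP-D3(BJ)/def2-SVP raises the barrier, counted from the separated molecules, by 2.2 kcal/mol, both in electronic energy in the gas phase.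

That leaves the last of our questions, and we take its four entries one by one. To start, going from the gas phase to a conductor-like polarizable continuum model of toluene at B3LYP-D3(BJ)/def2-SVP, in electronic energy, raises the barrier, counted from the separated molecules, by 1.3 kcal/mol. Next, going from the gas phase to the SMD (solvation model based on density) continuum model of toluene at B3LYP-D3(BJ)/def2-SVP, in electronic energy, raises the barrier, counted from the separated molecules, by 1.2 kcal/mol. Then, going from the gas phase to a conductor-like polarizable continuum model of acetonitrile at B3LYP-D3(BJ)/def2-SVP, in electronic energy, raises the barrier, counted from the separated molecules, by 2.4 kcal/mol. Finally, going from the gas phase to the SMD (solvation model based on density) continuum model of acetonitrile at B3LYP-D3(BJ)/def2-SVP, in electronic energy, raises the barrier, counted from the separated molecules, by 1.9 kcal/mol.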